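`[H]/[N:6]=[CH:9]\C.C[CH2:5][CH2:8][OH:1]`

The bonds to be made are C5-C9 and H1-N6, and the bonds to be broken are C8-C5 and O1-H1, in the reaction `[H]/[N:6]=[CH:9]\C.C[CH2:5][CH2:8][OH:1]>>[O:1]=[CH2:8].C[CH:9]([NH2:6])[CH2:5]C`. The steps of its class are taken from two public data sets and computed anew: those in which the same pattern of bonds between the same elements forms, breaks and changes in order.

The two molecules are an imine and a primary alcohol. The imine is ethanimine: N6 carries one hydrogen and is doubly bonded to C9, and C9 carries one hydrogen and a methyl group. The alcohol is an unbranched chain. A methyl group stands on C5, C5 is joined to C8, and C8 is joined to O1, which bears H1. C5 and C8 each carry two hydrogens. Neither molecule carries a formal charge.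

The alcohol is taken apart at two places. C8-C5 breaks, and the ethyl fragment made up of C5 and its methyl group passes to the imine carbon, where the new bond C5-C9 forms. H1 passes from oxygen to nitrogen: O1-H1 breaks and the new bond H1-N6 forms. C8-O1 rises to a double bond, and C9-N6 drops to a single bond. All of these changes belong to one step. At the saddle point the reacting atoms form a ring of six atoms, running O1, H1, N6, C9, C5, C8.

The products are `[CH2:8]=[O:1]`, formaldehyde, in which C8 now bears two hydrogens and a doubly bonded O1, and `C[CH2:5][CH:9](C)[NH2:6]`, a primary amine, in which C9 now bears an ethyl group through C5 and N6 is an amino nitrogen with two hydrogens.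

Counted from the separated molecules: electronic energies, gas phase, geometries from B3LYP-D3(BJ)/def2-SVP throughout. Between B3LYP/def2-SVP and B3LYP-D3(BJ)/def2-SVP this step's barrier moves by -7.5 kcal/mol: from 60.7 kcal/mol to 53.2 kcal/mol. Eight of ten of the 130 steps of its class computed alike show a move between -8.1 kcal/mol and -5.5 kcal/mol, with a median of -6.7 kcal/mol: this step lies inside that span. A next step of this class computed alike: its barrier at B3LYP/def2-SVP plus the class's median, give or take 1.4 kcal/mol, is what to expect at B3LYP-D3(BJ)/def2-SVP: it held in eight of ten or more of these steps. For this step the sum is 54.0 kcal/mol and the barrier at B3LYP-D3(BJ)/def2-SVP 53.2 kcal/mol: 0.8 kcal/mol apart, within the allowance; taken as it is, the barrier at B3LYP/def2-SVP misses that at B3LYP-D3(BJ)/def2-SVP by 7.5 kcal/mol; this step is one of the 130 steps counted.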